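A: Can you walk me through what happens in this step, `C[C:7](=[O:6])[C-:1](C)[N+:2]#[C:4]C1CCC1>>C[c:7]1[o:6][c:4](C2CCC2)[n:2][c:1]1C`, from the drawing onward?

B: Gladly. Start with what sits on each atom in the chain. C4 carries the cyclobutyl ring and is joined to N2 by a triple bond, and N2 bears the formal plus charge. N2 is bonded to C1, which bears the formal minus charge and carries a methyl group. C1 is also bonded to the carbonyl carbon C7, and C7 holds a second methyl group and the doubly bonded O6. Follow the chain from O6 through C7, C1 and N2 to C4: its two ends are the atoms that have to meet. On the right of the arrow stands a five-membered ring.

The step drawn here, read from left to right, is a ring closure of a C-acyl nitrile ylide to an oxazole.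

The bond that closes the ring is C4-O6. Compare the two drawings and the others change as well: C7-O6 drops to a single bond, C1-C7 gains double-bond character, and C4-N2, triple on the left, is a ring bond on the right.

So the questions are these. How far apart are C4 and O6 at the transition state? Has the new bond made real progress there, or are the neighbouring bonds the ones that have moved? Does charge pass between the two atoms on the way? How high is the climb, and where does the step end?

Take the distance. The optimised saddle point has C4-O6 measuring 2.48 Å at the transition state, and the ring at the end of the path has C4-O6 measuring 1.36 Å at the product end of the path.

Now the bonding. The bond orders are of Wiberg's kind, in the IAO basis and the charges are IAO charges, at B3LYP-D3(BJ)/def2-SVP. The new bond shows C4-O6 with a bond order of 0.17 at the transition state, and C4-O6 stands at 10% of its change in bond order. Its neighbours at that point stand as C1-C7 with a bond order of 1.18, C4-N2 with a bond order of 2.13 and C7-O6 with a bond order of 1.63. Where on the path does that place the structure? The saddle point is early.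

What about the charges on the two atoms that meet? The chain starts with O6 with a charge of -0.47 e at the reactant end of the path and C4 with a charge of 0.05 e. The saddle point has O6 with a charge of -0.48 e at the transition state and C4 with a charge of 0.13 e.

That leaves the energies. The level is ωB97M-V/def2-TZVP//B3LYP-D3(BJ)/def2-SVP in the gas phase, the energies are given in enthalpy and a barrier is counted from the reactant at its lowest located minimum, unless something else is named. For the climb to the saddle point, the calculation gives a 0.3 kcal/mol barrier at ωB97M-V/def2-TZVP//B3LYP-D3(BJ)/def2-SVP in the gas phase, in enthalpy, above the reactant at its lowest located minimum. And the end of the step? The ring closure comes out with a reaction energy of -48.7 kcal/mol at ωB97M-V/def2-TZVP//B3LYP-D3(BJ)/def2-SVP in the gas phase, in enthalpy, between the reactant and the product, each at its lowest located minimum.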